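`N[CH:7]1[O:9][CH2:4][CH:6]1O`

Note to self: start from the ring in which the bonds change, C7, O9, C4 and C6 in `N[CH:7]1[O:9][CH2:4][CH:6]1O>>N/[CH:7]=[CH:6]\O.[O:9]=[CH2:4]`. In this step, as in every member of its class, a carbon-carbon bond breaks, a carbon-oxygen bond breaks, a carbon-carbon single bond becomes a double bond and a carbon-oxygen single bond becomes a double bond; the members are steps that start from one molecule, all from two public data sets and recomputed here. In the steps of one class the same bonds change and the same ones share an atom; the members have at most 9 non-hydrogen atoms. The reactant `N[CH:7]1[O:9][CH2:4][CH:6]1O` is an oxetane, a saturated four-membered ring of one oxygen and three carbons. Going round it, O9 is bonded to C7 and C4, C4 to C6, and C6 back to C7. C7 carries an amino group and one hydrogen, and C6 carries a hydroxyl group and one hydrogen. C4 is a methylene carbon with two hydrogens. O9 is an ether oxygen with nothing on it beyond its two ring bonds. Two ring bonds break, C6-C4 and C7-O9, and these two stand opposite each other in the ring. C7-C6 rises to a double bond and C4-O9 rises to a double bond. New in the products are formaldehyde `[CH2:4]=[O:9]`, with its carbonyl made of C4 and O9, and the alkene `N/[CH:7]=[CH:6]\O`, whose double bond has the amino group on C7 and the hydroxyl group on C6, drawn on the same side. Measured from the minimum at the reactant end of the path, the two barriers share one level, B3LYP-D3(BJ)/def2-SVP, which also gave geometries and harmonic frequencies; the gas counts as ideal, 1 atm, 298.15 K; in this class one molecule passes through the saddle point. To reach a free energy of activation the electronic barrier is corrected for zero-point energy, for thermal enthalpy and, through minus the temperature times its change, for entropy. This step's barrier: 38.5 kcal/mol in electronic energy, 35.3 kcal/mol in free energy; the correction is -3.2 kcal/mol. The entropy term alone comes to -0.2 kcal/mol: a single molecule keeps its translation and nearly all its rotation on the way to the saddle point. The class is counted over 90 steps: their median correction is -3.5 kcal/mol, and four in five of them fall between -4.6 kcal/mol and -2.7 kcal/mol; the step told here lies inside that range. Taking 3.5 kcal/mol off the electronic barrier of each of these steps gave the one in free energy to within 1.1 kcal/mol in at least four cases in five: the margin to keep. 38.5 kcal/mol less 3.5 kcal/mol leaves 35.0 kcal/mol; computed: 35.3 kcal/mol; the gap, 0.3 kcal/mol, lies inside the margin.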